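Which bonds have to be made and broken in `[CH:1]#[N+:6][NH-:8].CC(C)(C)/[CH:4]=[CH:7]/[N+](=O)[O-]>>CC(C)(C)[C@@H:4]1[NH:8][N:6]=[CH:1][C@H:7]1[N+](=O)[O-]`? Read the labels across the arrow and you find that two bonds form: C1-C7 and N8-C4. And what breaks? As drawn, no bond breaks outright. C1-N6 drops from a triple to a double bond, and C7-C4 drops to a single bond. N6-N8 is drawn as a single bond on both sides of the arrow.

Now take the two partners in turn. The left-hand one is a chain of three heavy atoms, C1, N6 and N8. C1 carries one hydrogen and is triply bonded to N6, N6 bears a formal plus charge, and N8 carries one hydrogen and a formal minus charge. The other partner is an alkene, with C4 and C7 joined by a double bond, a tert-butyl group on C4 and a nitro group on C7. These two groups are drawn trans across the double bond.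

Which end goes to which end? The product tells you as drawn. C1, the carbon end of the chain, is bonded to C7, the carbon with the nitro group. N8, the nitrogen end, is bonded to C4, the carbon with the tert-butyl group. Follow the ring round and you meet C4, N8, N6, C1, C7 and come back to C4: a five-membered ring. What has become of the formal charges on N6 and N8? They are gone. In the product N6 is a neutral nitrogen, double-bonded to C1, and N8 is a neutral ring nitrogen that holds its hydrogen. The nitro group stays on C7 and the tert-butyl group stays on C4. No hydrogen moves. C4 and C7 are both stereocentres in the product, each with one hydrogen.

All of this is one step, with one saddle point. At that saddle point the reacting atoms form a ring of five atoms. How high is it?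

Each number in a solvent rests on single points at the gas-phase geometries, in electronic energy at B3LYP-D3(BJ)/def2-SVP, and is set against the gas phase; the barrier is counted from the complex of the two partners; up to 0.5 kcal/mol counts as about the same. For this step the calculation finds a barrier of 9.8 kcal/mol in the gas phase. Acetonitrile lowers the barrier by 1.3 kcal/mol in the conductor-like model and lowers it by 1.3 kcal/mol in SMD. Toluene lowers the barrier by 0.7 kcal/mol in the conductor-like model and lowers it by 0.8 kcal/mol in SMD. In the conductor-like model the barrier comes out 0.6 kcal/mol lower in acetonitrile than in toluene. By charge is meant the IAO charge. The labelled atoms are C1, N6 and N8 of the chain and C4 and C7 of the alkene, and at them C1-C7 and N8-C4 form, C1-N6 drops to a double bond and C7-C4 drops to a single bond. Signs aside, the labelled atoms bear 0.22 e less charge at the transition state than at the reactant end of the path. Take 100 steps computed alike whose labelled atoms bear over 0.10 e less charge, signs aside, at the transition state: acetonitrile in the conductor-like model lowers the barrier in 31 of them, leaves it about the same in 37 and raises it in 32; this step is among the 31 with the lower barrier; in SMD acetonitrile lowers this step's barrier.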